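`C[C:7]#[N+:2][C-:1](C)C.COC(=O)[C:5]#[N:9]`

Two new bonds have to be made, C7-C5 and C1-N9, in this reaction: `C[C:7]#[N+:2][C-:1](C)C.COC(=O)[C:5]#[N:9]>>COC(=O)[C:5]1=[N:9][C:1](C)(C)[N:2]=[C:7]1C`. The step drawn here, read from left to right, is a 1,3-dipolar cycloaddition of a nitrile ylide to a cyano group.

Take the left-hand molecule atom by atom. C7 carries a methyl group and is triple-bonded to N2, which bears the positive charge. N2 is joined to C1, which bears the negative charge and two methyl groups. In the second molecule, C5 carries the ester group and is triple-bonded to N9.

The two reacting ends of the ylide are therefore C7 and C1, and the two atoms that receive them are C5 and N9. C7 goes onto C5 and C1 goes onto N9, so a ring closes. Nothing has to break outright, as drawn. C5-N9 and N2-C7 are each drawn as a triple bond on the left of the arrow and as a double bond on the right.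

The product as drawn is a five-membered ring with two nitrogens in it, and neither formal charge is left in the drawing. Going round the ring, the atoms run C5, N9, C1, N2, C7 and back to C5. C1 holds its two methyl groups and is bonded to both nitrogens, C5 keeps the ester group, and C7 keeps its methyl group.

The drawing alone leaves open where the top of the climb lies, how high it stands and how much energy the step gives back. To put numbers on this: unless the sentence names something else, read every energy as electronic energy at B3LYP-D3(BJ)/def2-SVP in the gas phase and every barrier as measured from the complex of the two partners. Bond orders are Wiberg bond orders in the IAO basis.

Now take the two pairs of atoms that must end up bonded, C7 with C5 and C1 with N9. 2% into the stretch of the path in which the bonds change, the electronic energy at B3LYP-D3(BJ)/def2-SVP in the gas phase stands at 1.7 kcal/mol above the complex of the two partners; C7-C5 is 2.56 Å long (bond order 0.09), C1-N9 is 2.66 Å long (0.07). The path runs in one stage.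

Where does the transition state lie? The transition state lies at 28% of the stretch of the path in which the bonds change.

How high is the climb to it? The calculation gives a barrier of 3.4 kcal/mol at B3LYP-D3(BJ)/def2-SVP in the gas phase, in electronic energy, above the complex of the two partners. Beside it stands a barrier of 4.2 kcal/mol at ωB97M-V/def2-TZVP//B3LYP-D3(BJ)/def2-SVP in the gas phase, in electronic energy, above the complex of the two partners.

How far have the two forming bonds come at that point? At the transition state the two forming bonds stand, on average, at 17% of their change in bond order; under 40% counts as early and over 60% as late, so it is early; the per cent of the stretch measures something else, the place on the way.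

Which lengths and bond orders do C7-C5 and C1-N9 have at the transition state? 28% into the stretch of the path in which the bonds change, the electronic energy at B3LYP-D3(BJ)/def2-SVP in the gas phase stands at 3.4 kcal/mol above the complex of the two partners; C7-C5 is 2.28 Å long (bond order 0.23), C1-N9 is 2.45 Å long (0.16). At 28% of that stretch the path is not yet at its end: the energy there lies 61.2 kcal/mol above the minimum at the product end of the path. The step as a whole comes out with a reaction energy of -57.8 kcal/mol at B3LYP-D3(BJ)/def2-SVP in the gas phase, in electronic energy, between the minima at the two ends of the path.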